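Bonds to be made and broken, with the labels on the reacting atoms: `N#CC[N:5]=[N+:8]=[N-:4].O=C[CH:1]=[CH2:6]>>N#CC[N:5]1[N:8]=[N:4][CH2:6][C@H:1]1C=O`. The step drawn here, read from left to right, is a 1,3-dipolar cycloaddition of an azide to an alkene.

The left side holds two molecules. One is azidoacetonitrile, `N#CC[N:5]=[N+:8]=[N-:4]`, a chain of three nitrogens: N5 carries a cyanomethyl group, N8 a formal positive charge and N4 a formal negative charge. The other is acrolein, `[CH2:6]=[CH:1]C=O`, an alkene in which C1 carries the aldehyde group and one hydrogen, while C6 is a bare methylene end. The right side holds one molecule, `N#CC[N:5]1[N:8]=[N:4][CH2:6][C@H:1]1C=O`. Two bonds are new there: N5-C1 and N4-C6. N5-N8 drops to a single bond, and C1-C6 drops to a single bond as well. No pair of bonded atoms comes apart. N5, N8, N4, C6 and C1 now make up a five-membered ring, with a double bond between N8 and N4 and neither formal charge left. The carbon with the aldehyde group is bonded to the nitrogen with the cyanomethyl group, and the methylene end is bonded to N4, which has no substituent. C1 is a stereocentre in the product, drawn as a single enantiomer.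

Each reaction energy is taken between the separate, relaxed molecules of the two sides; all energies are electronic energies in the gas phase; both levels are run on one set of geometries, from B3LYP-D3(BJ)/def2-SVP. From B3LYP/def2-SVP to B3LYP-D3(BJ)/def2-SVP this step's reaction energy goes from -20.6 kcal/mol to -26.6 kcal/mol, a shift of -6.0 kcal/mol. Over 636 counted steps of this class, the shift has its median at -7.5 kcal/mol; -9.2 kcal/mol to -6.0 kcal/mol holds eight of ten; among those counted, this step lies at the upper end of that span. Given a further step of the class, take 7.5 kcal/mol off its reaction energy at B3LYP/def2-SVP to estimate the one at B3LYP-D3(BJ)/def2-SVP, give or take 1.7 kcal/mol, that span's farthest reach from its median; the margin is on the shift between the two levels alone, not on how accurate either level is. Worked on this step, -20.6 kcal/mol less 7.5 kcal/mol makes -28.1 kcal/mol; the value computed at B3LYP-D3(BJ)/def2-SVP is -26.6 kcal/mol; the difference, 1.5 kcal/mol, is inside the margin.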